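What could a forecaster see, and what could it not? It saw structures and the bonds that change, and it saw no number from any calculation. The step as drawn is this: `FC(F)(c1c(/[C:9](=[CH:6]\C)[O:1][CH2:8][CH:7]=[CH2:5])[n+]([O-])c2cc(F)c(cc2[n+]1[O-])F)F>>Fc1c(F)cc2c([n+](c(c([C:9]([C@@H:6]([CH2:5][CH:7]=[CH2:8])C)=[O:1])[n+]2[O-])C(F)(F)F)[O-])c1`. What happens here is a Claisen shift of an allyl enol ether.

What can be read off the drawing? In the reactant, O1 links C9 to the chain C8, C7, C5, with a double bond between C7 and C5. C9 is double-bonded to C6, and C6 bears a methyl group. C9 also bears a fused ring system with two fluorines, a trifluoromethyl group and two positively charged nitrogens, each carrying a negatively charged oxygen. Between the two drawings, C5-C6 forms and C8-O1 breaks. In the product, C9 is double-bonded to O1 and C7 is double-bonded to C8, while C5-C7 and C9-C6 have become single bonds.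

The drawing gives no energy and no length. What has to be known is how high the barrier is and how long the two bonds are at the saddle point.

The forecaster reasoned from an unsubstituted parent system and its barrier. The forecaster judged the ring on C9 to be strongly electron-poor. It reasoned that this ring should stabilise an enolate-like fragment as the carbon-oxygen bond ionised. It thought the methyl group on C6 would add a small further stabilisation. These effects should put the barrier below the parent value. The forecaster expected bond breaking to be fairly advanced and bond formation to be early. It reasoned that polar push-pull character should make the transition state slightly more dissociative than the parent. The forecaster concluded that C8-O1 should be stretched and that C5-C6 should remain long.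

Barriers count from the starting minimum, in gas-phase electronic energy, where nothing else is named. The coordinates and energies were obtained with a neural network potential, OrbMol v2.

How high is the barrier? The computation shows a 27.6 kcal/mol barrier. The blind forecast of 25.0 kcal/mol for the barrier came out 2.6 kcal/mol too low. And the energy balance of the step? Here the answer is a reaction energy of -19.1 kcal/mol, between the minima at either end. A single initial conformer lies behind the barrier.

What has to be known next is the state of each bond at the transition state. Bond orders are of Wiberg's kind, by GFN2-xTB. For the two bonds drawn as forming and breaking, the calculation assigns a bond order of 0.33 for C5-C6 at the saddle and a bond order of 0.43 for C8-O1. Around O1 and C9, the same structure has a bond order of 1.39 for O1-C9 and a bond order of 1.44 for C9-C6. On the allyl side it has a bond order of 1.39 for C7-C8 and a bond order of 1.53 for C5-C7.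

Now the lengths. The product has a C5-C6 separation of 1.54 Å at the path's product end, set against C5-C6 measuring 2.21 Å at the saddle. The forecast of 2.37 Å for C5-C6 was 0.16 Å too long. For the breaking bond, the reactant has a C8-O1 length of 1.44 Å at the path's reactant end, set against C8-O1 measuring 1.91 Å in the transition state. The forecast of 2.03 Å for C8-O1 proved 0.12 Å too long. The potential approximates ωB97M-V in def2-TZVPD. A correction fitted to DFT on steps of this kind lowered the energy of the saddle point by three tenths of a kcal/mol.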